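Let us start with what sits on the four carbons that matter. The reactant is `C[C:7](/[CH:9]=[CH:5]\N)=[C:1](\C)N`, an open chain that runs C5, C9, C7, C1. C5 is a terminal carbon with one hydrogen and an amino group. C9 carries only a hydrogen. C7 carries a methyl group. C1, at the other terminus, carries both a methyl group and an amino group. As drawn, C9-C5 and C1-C7 are double bonds, with the single bond C7-C9 between them.

The product is `C[C:7]1=[CH:9][C@@H:5](N)[C@:1]1(C)N`, a ring of four carbons. The bond C1-C5 forms and joins the two termini. C1-C7 drops to a single bond, and so does C9-C5, while C7-C9 rises to a double bond. C1 ends up with four different neighbours, and next to it stands C5 with its amino group.

What would one expect from these drawings alone? The forecaster reasoned that closing a diene to a small ring costs energy, and it reasoned that the conjugation along the chain would be given up. It thought the two amino groups at the termini would stabilise the open chain, which should add to the climb. The forecaster argued that the same groups would ease the twisting of the termini, so it expected a barrier somewhat under that of the unsubstituted parent. Since the forecaster judged the closure to be costly overall, it expected a transition state that looks like the product. It pictured a single bond-forming event, so the path should run in one stage.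

Now we walk the path, and we need a convention: what follows is electronic energy at B3LYP-D3(BJ)/def2-SVP in the gas phase wherever nothing else is named, with each barrier counted from the minimum at the reactant end of the path. We also want a measure of how much bond there is between the termini: the bond orders are of Wiberg's kind, in the IAO basis and the charges are IAO charges.

We look at the top of the climb, where the four reacting atoms form a ring of four and the question is how close C1 and C5 stand. There, 49% into the stretch of the path in which the bonds change, the electronic energy at B3LYP-D3(BJ)/def2-SVP in the gas phase stands at 59.7 kcal/mol above the minimum at the reactant end of the path; C1-C5 is 2.28 Å long (bond order 0.44). The calculation gives a barrier in electronic energy above the minimum at the reactant end of the path at B3LYP-D3(BJ)/def2-SVP in the gas phase that comes to 59.7 kcal/mol. Right beside it, on the same geometries, stands a barrier in electronic energy above the minimum at the reactant end of the path at ωB97M-V/def2-TZVP//B3LYP-D3(BJ)/def2-SVP in the gas phase that comes to 61.9 kcal/mol. On the height of the climb: the blind forecast of 38.0 kcal/mol for the barrier in electronic energy above the minimum at the reactant end of the path at B3LYP-D3(BJ)/def2-SVP in the gas phase lies 21.7 kcal/mol under the calculated value.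

Where along the bond changes does this top lie? The blind forecast that the transition state would be late does not hold: judged by how far the bond changes have come, the transition state is central.

From here we keep our eyes on the same pair of atoms and go on toward the ring, close to the product end of the stretch. In the computed path, 95% into the stretch of the path in which the bonds change, the electronic energy at B3LYP-D3(BJ)/def2-SVP in the gas phase stands at 37.9 kcal/mol above the minimum at the reactant end of the path; C1-C5 is 1.82 Å long (bond order 0.84).

What remains is the shape of the whole profile, and the blind forecast that the path would run in one stage holds: the path has a single stage.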